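`CCC(=O)[C@@H:5]1[CH:7]=[N:4][CH2:2]1>>CCC(=O)/[CH:5]=[CH:7]\[N:4]=[CH2:2]`

`CCOC(=O)[C@H:5]1[CH:7]=[N:4][CH2:2]1>>CCOC(=O)/[CH:5]=[CH:7]\[N:4]=[CH2:2]`

Taken from left to right as drawn, the one reaction is a four-electron ring opening of a 1-azetine and so is the other.

The one change lies in a single group: a propanoyl group in the propanoyl member and an ethoxycarbonyl group in the ethoxycarbonyl member, which has an oxygen atom between the carbonyl carbon and the ethyl group. On the left-hand side of each reaction stands a four-membered ring of C5, C7, N4 and C2, with a double bond between C7 and N4. On the right-hand side stands an open chain running C2, N4, C7, C5, with C2 as a methylene end. The bond changes are the same for both members. C5-C2 breaks. C5-C7 rises to a double bond, N4-C2 rises to a double bond, and C7-N4 drops to a single bond. On both sides the changed group sits directly on C5, an atom whose bonds change: a ring carbon on the left, one end of the C5-C7 double bond on the right.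

Lower means further towards the negative; at 1.0 kcal/mol or less apart, two reaction energies are too close to call; both reaction energies are defined alike: the difference between the reactant and the product, each at its lowest located minimum, with the left-hand side subtracted; only the level changes; the reaction energies stay electronic and in the gas phase; at neither level is a structure relaxed again: reactants and products stand as optimised at B3LYP-D3(BJ)/def2-SVP. For the reaction energy at M06-2X/def2-TZVP the calculation returns -7.0 kcal/mol for the propanoyl member and -5.9 kcal/mol for the ethoxycarbonyl member: the propanoyl member is lower in reaction energy by 1.1 kcal/mol. The reaction energies at ωB97M-V/def2-TZVP are -5.0 kcal/mol (the propanoyl member) and -4.1 kcal/mol (the ethoxycarbonyl member): a difference of 0.9 kcal/mol, too close to call. On paper, the ethoxycarbonyl member's reaction forwards and the propanoyl member's backwards add up to an exchange, whose energy is the ethoxycarbonyl member's reaction energy less the propanoyl member's. The step from M06-2X/def2-TZVP to ωB97M-V/def2-TZVP changes the reaction energy of the propanoyl member by +2.0 kcal/mol and that of the ethoxycarbonyl member by +1.8 kcal/mol; that takes the difference from +1.1 kcal/mol to +0.9 kcal/mol: a change of 0.2 kcal/mol. From 336 reactions of this class 399 pairs were formed and counted: by size, reaction energies shift by 2.1 kcal/mol in the median and differences change by 0.2 kcal/mol; eight in ten differences change by no more than 0.6 kcal/mol; a lower member is named at M06-2X/def2-TZVP in 296 pairs; at ωB97M-V/def2-TZVP that member stays lower in 273, gives way in none, and the call is too close in 23; this pair is part of that count. For one more pair from the class, no correction is applied: the difference at M06-2X/def2-TZVP is taken over at ωB97M-V/def2-TZVP, and eight times out of ten that misses by 0.6 kcal/mol or less; the ranking is kept in 273 of 296 ranked pairs; single reaction energies are shifted at least twice as much, 2.1 kcal/mol against 0.2 kcal/mol in the median; agreement between the two settings is counted; the accuracy of either level is a separate matter. In this pair the difference changes by 0.2 kcal/mol, within the rule's 0.6 kcal/mol; at M06-2X/def2-TZVP the lower reaction energy belongs to the propanoyl member; at ωB97M-V/def2-TZVP the call is too close.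

How often such an estimate holds was counted on some computed cases of the class; for further cases it may hold less often.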